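A: In `c1(cn(-c2cccc(Br)c2)c2[n:2]cccc2c1=O)C(NCC(C)C)=O.[CH3:8][Br:7]>>c1(cc(ccc1)-n1c2c(c(c(c1)C(NCC(C)C)=O)=O)ccc[n+:2]2[CH3:8])Br.[Br-:7]`, N2-C8 forms and C8-Br7 breaks. No other bond changes.

B: What sits on the reacting atoms?

A: The bromomethane supplies C8, which carries three hydrogens and Br7. The substrate supplies N2, a ring nitrogen with no hydrogen on it. N2 has two ring carbons as neighbours, and one of them is a fusion carbon bonded to the ring nitrogen that bears the bromophenyl group. On the product side, N2 carries a formal positive charge and Br7 stands alone as bromide.

A: In kind, the step is a halide displacement at carbon by the ring nitrogen of a pyridine-type ring.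

B: Which lengths do we need as yardsticks?

A: They are C8-Br7 measuring 1.94 Å at the reactant end and N2-C8 measuring 1.48 Å at the path's product end.

B: And how long are the two bonds at the transition state?

A: The optimised structure has lengths of 1.88 Å for N2-C8 and 2.55 Å for C8-Br7 at the saddle.

B: How much bond does each of them retain there? Which one has changed further?

A: Here GFN2-xTB gave charges and Wiberg bond orders. The saddle point has N2-C8 with a bond order of 0.45 at the saddle and C8-Br7 with a bond order of 0.47.

B: Which partner gives electrons?

A: In the calculation, the substrate has given up charge at the transition state, and the bromomethane has taken up charge at the transition state.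

B: How high is the step?

A: For energies, numbers mean gas-phase electronic energy, measured from the separate molecules, unless noted.

A: Both energies and geometries come from a neural network potential named OrbMol v2.

A: This step carries a 33.9 kcal/mol barrier. A single initial conformer stands behind the barrier. The potential was fitted to ωB97M-V/def2-TZVPD.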